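In the reactant, `COC(=O)[C:2]1=[C:9](c2cc(F)cc(F)c2)[O:3][C:4](=[O:1])[C:6]1=[O:8]`, C2 bears a methyl ester group and C9 bears a phenyl ring with two fluorine atoms, each meta to the ring carbon attached to C9. These two substituted atoms belong to a five-membered ring that runs C2, C9, O3, C4, C6 and back to C2. C2 and C9 are joined by a double bond, O3 is the ring oxygen, and C4 and C6 are adjacent carbonyl carbons carrying O1 and O8. None of the five ring atoms bears a hydrogen. The reaction as drawn is `COC(=O)[C:2]1=[C:9](c2cc(F)cc(F)c2)[O:3][C:4](=[O:1])[C:6]1=[O:8]>>COC(=O)[C:2]([C:9](c1cc(F)cc(F)c1)=[O:3])=[C:6]=[O:8].[C-:4]#[O+:1]`. The step drawn here, read from left to right, is a loss of carbon monoxide from a furan-2,3-dione to an alpha-oxoketene.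

Two bonds break, O3-C4 and C4-C6. These are the two links that hold C4 in the ring, so C4 departs with O1 as carbon monoxide, `[C-:4]#[O+:1]`, and the ring opens to the chain of `COC(=O)[C:2]([C:9](c1cc(F)cc(F)c1)=[O:3])=[C:6]=[O:8]`. No connection appears between atoms that were unbonded in the reactant; every other change is one of bond order between atoms already joined. C4-O1 rises to a triple bond. O3 remains attached to C9, and O3-C9 rises to a double bond, which is the ketone carbonyl of the open chain. C2-C9 drops to a single bond. C6-C2 rises to a double bond, and C6 keeps O8, so C2, C6 and O8 make up the ketene unit.

The substituents take no part in these bond changes, and each stays on its atom. The fluorinated phenyl ring stands on C9, directly next to O3, one end of the first breaking bond. The ester group stands on C2, directly next to C6, one end of the second breaking bond. C4, the atom shared by both breaking bonds, carries no substituent at all beyond O1. In the open chain, C2 bears the ester group and the ketone carbon C9 as well as its double bond to C6.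

Counted from the minimum at the reactant end of the path, the energies are electronic, at B3LYP-D3(BJ)/def2-SVP in the gas phase; how far a bond has come is measured by the share made of its change in Wiberg bond order from end to end of the path. 30.2 kcal/mol up to the saddle point, +17.8 kcal/mol from end to end of the path. At the saddle point O3-C4 measures 2.08 Å (bond order 0.23) and C4-C6 measures 2.07 Å (bond order 0.37). At the saddle point the two breaking bonds have come 67% of their way on the mean; its class, 294 steps computed alike, has a median of 68%, with eight of ten from 66% to 73%: this step lies at the lower edge of that span, within a point of its end. Up to a reaction energy of +19.0 kcal/mol, their median, these steps make up the less uphill half, with saddle points at a median of 67%; the other half at 72%: in this class the bonds have come less far at the saddle points of the less uphill steps; this step is of the less uphill half. Three classes, computed alike and ordered by their median reaction energies, each with that median and, behind it, the median of how far the bonds have come at its saddle points: 57 steps of the kind a 1,3-dipolar cycloaddition of an azomethine imine to an alkyne: -58.7 kcal/mol, 24%; 174 steps of the kind a 6 pi electrocyclic ring closure: -22.7 kcal/mol, 40%; this step's own class, 294 steps: +19.0 kcal/mol, 68%. In 80 of every 100 steps of this step's class the bond that stands in O3-C4's place is further along at the saddle point than the one in C4-C6's, in 0 the other way round; in 20 the two are level or no call can be made; in this step O3-C4 is the further along. In this step's class the bonds have come within 5 points of the class's median in eight of ten or more of the steps: so much to allow for on a next step of the class; less far the less uphill that next step is. B3LYP-D3(BJ)/def2-SVP puts this step's reaction energy too high: on the same geometries ωB97M-V/def2-TZVP gives +8.8 kcal/mol. At ωB97M-V/def2-TZVP the median reaction energy for this step's class would be about +12 kcal/mol in place of +19.0 kcal/mol.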